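Start with what sits on the reacting atoms in `O=[C:7]=[C:6](F)F.N#C[C:3]#[C:5]C#N>>N#C[C:3]1=[C:5](C#N)[C:6](F)(F)[C:7]1=O`. On the left, C6 carries two fluorine atoms and is double-bonded to C7, and C7 carries the oxygen. In the other partner, C3 and C5 are the two alkyne carbons, and each bears a cyano group. C6-C5 forms and C7-C3 forms, while C6-C7 drops to a single bond and C3-C5 drops to a double bond. The product as drawn holds a four-membered ring, with both cyano groups on its carbon-carbon double bond. The step drawn here, read from left to right, is a [2+2] cycloaddition of a ketene with an alkyne to a cyclobutenone.

How high is the barrier to this step? Does that number stay put when the kind of energy changes? And where does the count begin, at the two separate molecules or at the pair once they have come together?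

Here the level is ωB97M-V/def2-TZVP//B3LYP-D3(BJ)/def2-SVP in the gas phase, energies are told in electronic energy and a barrier is measured from the separated molecules, save where something else is named. On that footing the calculation finds a barrier that comes to 18.3 kcal/mol in electronic energy above the separated molecules at ωB97M-V/def2-TZVP//B3LYP-D3(BJ)/def2-SVP in the gas phase.

Take zero-point energy next: the step then has a barrier that comes to 18.3 kcal/mol in electronic energy with zero-point energy above the separated molecules at ωB97M-V/def2-TZVP//B3LYP-D3(BJ)/def2-SVP in the gas phase. Enthalpy brings a barrier that comes to 17.9 kcal/mol in enthalpy above the separated molecules at ωB97M-V/def2-TZVP//B3LYP-D3(BJ)/def2-SVP in the gas phase. Free energy is the figure a bench chemist tends to ask for, and here the step has a barrier that comes to 28.0 kcal/mol in free energy (harmonic, 1 atm) above the separated molecules at ωB97M-V/def2-TZVP//B3LYP-D3(BJ)/def2-SVP in the gas phase. With the low modes treated after Grimme, the same saddle point shows a barrier that comes to 28.9 kcal/mol in free energy (low modes after Grimme, 1 atm) above the separated molecules at ωB97M-V/def2-TZVP//B3LYP-D3(BJ)/def2-SVP in the gas phase.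

A standard state is the fixed reference at which each species is taken when its free energy is quoted, and for a dissolved species that reference is a set concentration. On that kind of reference, the harmonic treatment comes out with a barrier that comes to 26.1 kcal/mol in free energy (harmonic, 1 M) above the separated molecules at ωB97M-V/def2-TZVP//B3LYP-D3(BJ)/def2-SVP in the gas phase. The Grimme treatment on the same reference shows a barrier that comes to 27.0 kcal/mol in free energy (low modes after Grimme, 1 M) above the separated molecules at ωB97M-V/def2-TZVP//B3LYP-D3(BJ)/def2-SVP in the gas phase.

All of these count from the two separate molecules. The partners also form a complex, and that complex is a second place to start. Counted from there, the step has a barrier that comes to 20.0 kcal/mol in electronic energy above the complex of the two partners at ωB97M-V/def2-TZVP//B3LYP-D3(BJ)/def2-SVP in the gas phase. The free-energy count with Grimme's low modes, from that same start, gives a barrier that comes to 21.5 kcal/mol in free energy (low modes after Grimme, 1 atm) above the complex of the two partners at ωB97M-V/def2-TZVP//B3LYP-D3(BJ)/def2-SVP in the gas phase. Counted from the complex of the two partners the barrier in electronic energy at B3LYP-D3(BJ)/def2-SVP in the gas phase is 3.3 kcal/mol higher than counted from the separated molecules. Keep basis-set superposition in mind: with a double-zeta basis, partners that sit close use each other's basis functions, so the complex and the saddle point both come out a few kcal/mol too low relative to the separated molecules.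

Where does the step lead? The step has a reaction energy of -61.0 kcal/mol in electronic energy between the minima at the two ends of the path at B3LYP-D3(BJ)/def2-SVP in the gas phase. The same step has a reaction energy of -65.8 kcal/mol in electronic energy between the minima at the two ends of the path at ωB97M-V/def2-TZVP//B3LYP-D3(BJ)/def2-SVP in the gas phase.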